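A carboxylic acid group, a methyl group and two amino groups sit on or next to the reacting atoms of this step, drawn with its labels as `C[CH:4]([C:8](=O)O)/[C:3](N)=[CH:2]\N>>C/[CH:4]=[C:3](\N)[CH:2](N)[C:8](=O)O`. Its class: steps of two public data sets, computed anew, in which bonds between the same elements form, break and change their order in the same pattern.

The reactant is an open chain with one carbon-carbon double bond, which joins C2 and C3. C2 carries a hydrogen and an amino group. C3 carries the second amino group and is joined by a single bond to C4. C4 is a saturated carbon bearing a hydrogen, the methyl group and the carboxylic acid group, whose carbon is C8. These four different substituents make C4 a stereocentre, and its configuration is left undrawn. The double bond is drawn with a defined geometry: C4 and the amino group of C2 stand on the same side. The molecule is neutral as drawn and holds no ring.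

Between reactant and product the carboxylic acid group changes its place on the chain: C8-C4 breaks and C2-C8 forms. In the same step C3-C4 rises to a double bond and C2-C3 drops to a single bond. At the saddle point the reacting atoms C2, C3, C4 and C8 form a ring of four atoms. The carboxylic acid group is drawn unchanged on both sides, and each amino group stays on its carbon, as the methyl group stays on C4. In the product, C2 is the saturated carbon, bearing its hydrogen, its amino group and the carboxylic acid group. The new double bond joins C3 and C4, drawn with the methyl group and the amino group of C3 on the same side.

On geometries from B3LYP-D3(BJ)/def2-SVP throughout: electronic energies in the gas phase, with barriers from the minimum at the reactant end of the path. At B3LYP/def2-SVP this step's barrier is 63.5 kcal/mol, at B3LYP-D3(BJ)/def2-SVP 63.4 kcal/mol: a move by -0.1 kcal/mol. The 808 steps of its class computed alike show -0.4 kcal/mol in the median for that change, eight of ten between -1.4 kcal/mol and +0.4 kcal/mol: this step lies inside that span. The class's median move, -0.4 kcal/mol, is small: what counts on a next step of this class computed alike is the allowance: the barrier at B3LYP/def2-SVP with the median added came within 1.0 kcal/mol of the barrier at B3LYP-D3(BJ)/def2-SVP in eight of ten or more of these steps. On this step itself 63.5 kcal/mol with the median added gives 63.1 kcal/mol, 0.3 kcal/mol from the 63.4 kcal/mol at B3LYP-D3(BJ)/def2-SVP: within that allowance; taken as it is, the barrier at B3LYP/def2-SVP misses that at B3LYP-D3(BJ)/def2-SVP by 0.1 kcal/mol; this step is itself among the 808 steps counted.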